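`COC(=O)C[N+:9](=[CH2:3])[O-:1].C/[CH:8]=[CH:4]/C=O>>COC(=O)C[N:9]1[CH2:3][C@H:4](C=O)[C@@H:8](C)[O:1]1`

`C1CC1[N+:9](=[CH2:3])[O-:1].C/[CH:8]=[CH:4]/C=O>>C[C@H:8]1[O:1][N:9](C2CC2)[CH2:3][C@@H:4]1C=O`

The two reactions drawn here belong to one class: read from left to right, each is a 1,3-dipolar cycloaddition of a nitrone to an alkene.

In both the (methoxycarbonyl)methyl member and the cyclopropyl member, the alkene partner and the reacting core of the nitrone are the same. The alkene has C4-C8 as its double bond, with a formyl group on C4 and a methyl group on C8. The nitrone core is a methylene carbon, C3, joined by a double bond to the positively charged N9, which also bears the negatively charged O1. In each reaction, two new bonds form: C3-C4 forms and O1-C8 forms. C3-N9 drops to a single bond, and C4-C8 drops to a single bond. No pair of atoms is drawn as parted. The one group that is changed sits on N9: a methylene carrying a methyl ester in the (methoxycarbonyl)methyl member, and a three-membered carbon ring joined through one ring carbon in the cyclopropyl member. N9 forms no new bond itself and stands next to C3 and O1, the two nitrone atoms that do. Each product is an isoxazolidine, a saturated five-membered ring running O1, N9, C3, C4, C8, neutral as drawn, with the changed group still on N9.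

Each structure is the one optimised in the gas phase, with the solvent model added by a single-point calculation; a gap is called only where it is larger than 1.0 kcal/mol; the kind of energy and the level stay the same throughout: electronic energy, at B3LYP-D3(BJ)/def2-SVP; a barrier means, for both members, the height above the separated molecules. Each member's transition state is the exo one; the endo paths are not compared here.

In the gas phase, the (methoxycarbonyl)methyl member has a barrier of 3.6 kcal/mol and the cyclopropyl member one of 8.8 kcal/mol: the (methoxycarbonyl)methyl member has the lower barrier, by 5.2 kcal/mol.

The (methoxycarbonyl)methyl member's barrier stands at 8.5 kcal/mol and the cyclopropyl member's at 10.5 kcal/mol in a conductor-like polarizable continuum model of acetonitrile: the two lie 2.0 kcal/mol apart, and the (methoxycarbonyl)methyl member has the lower barrier.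

Between the gas phase and the conductor-like model of acetonitrile the two barriers move by +4.9 kcal/mol (the (methoxycarbonyl)methyl member) and +1.7 kcal/mol (the cyclopropyl member); the gap, the cyclopropyl member's barrier less the (methoxycarbonyl)methyl member's, goes from +5.2 kcal/mol to +2.0 kcal/mol: a move of 3.2 kcal/mol.

Over 211 counted pairs, made of 286 reactions of this class, a single barrier moves by a median of 3.0 kcal/mol, the gap of a pair by a median of 0.5 kcal/mol, signs left aside; eight of ten gaps stay within 1.0 kcal/mol; where the gap is called in the gas phase, in 136 pairs, the order holds in the conductor-like model of acetonitrile in 115, turns in 2 and is too close to call in 19; this pair is among those counted.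

As for a further pair of this class, the gap in the gas phase carries over to the conductor-like model of acetonitrile as it is, within 1.0 kcal/mol in eight cases of ten; against a gap's 0.5 kcal/mol, a barrier's own median move is 3.0 kcal/mol: twice as much or more; these numbers are on the change of medium alone, not on how true the continuum model is.

This pair's gap moves by 3.2 kcal/mol, beyond the allowance of 1.0 kcal/mol; the pair's order holds: the (methoxycarbonyl)methyl member has the lower barrier in the gas phase and in the conductor-like model of acetonitrile.

How often such an estimate holds was counted on some computed cases of the class; for further cases it may hold less often.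

Outside that comparison, on the same geometries, the more reliable ωB97M-V/def2-TZVP gives gas-phase barriers of 10.4 kcal/mol for the (methoxycarbonyl)methyl member and 12.6 kcal/mol for the cyclopropyl member. In acetonitrile, by the same solvent shifts as above, they become 15.3 kcal/mol for the (methoxycarbonyl)methyl member and 14.3 kcal/mol for the cyclopropyl member, so there the two barriers are too close to rank.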